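`CN(C)C(=O)[N-:5]/[N+:7](C)=[N:6]/C.Cl[C:3]#[CH:4]`

Start with the ring of five atoms in which the bonds change: N5, N7 and N6, three nitrogens in a row, and C3 and C4, the two carbons of the triple bond. Here is the whole reaction as drawn: `CN(C)C(=O)[N-:5]/[N+:7](C)=[N:6]/C.Cl[C:3]#[CH:4]>>CN(C)C(=O)[N:5]1[N:7](C)[N:6](C)[C:3](Cl)=[CH:4]1`. The step drawn here, read from left to right, is a 1,3-dipolar cycloaddition of an azimine to an alkyne.

Now read the left-hand side with me. In `C/[N:6]=[N+:7](\C)[N-:5]C(=O)N(C)C` the chain runs from N5 through N7 to N6. The minus sign stands on N5, which also bears a carbonyl group, and the carbon of that group holds a dimethylamino group. The plus sign stands on N7, which carries a methyl group, and N6 has a methyl group as well. As drawn, N7 and N6 are joined by a double bond. The partner, `[CH:4]#[C:3]Cl`, has chlorine on C3 and hydrogen on C4.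

What has to change to reach the right-hand side, `CN(C)C(=O)[N:5]1[CH:4]=[C:3](Cl)[N:6](C)[N:7]1C`? Two bonds form: N6-C3 and N5-C4. C3 is joined to N6 and C4 to N5, so a five-membered ring closes. N6-N7 drops to a single bond. C3-C4, triple on the left, is drawn double on the right. Both signs are gone from the drawing, the chlorine stays on C3, and the carbonyl group stays on N5.

Some matters stay open, and you and I will take them in turn as we walk the path. First, the conventions: energies are given in electronic energy at B3LYP-D3(BJ)/def2-SVP in the gas phase, unless something else is named, and a barrier is counted from the complex of the two partners. For the bonds, the charges are IAO charges and the bond orders are of Wiberg's kind, in the IAO basis. The path has a single stage.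

Where on the path does the transition state lie? The transition state comes at 41% of the stretch of the path in which the bonds change. And how far have the bond changes come there? Judged by how far the bond changes have come at the transition state, 30% on average (under 40% early, over 60% late), the transition state is early; the per cent of the stretch says where it lies on the way, which is another measure. How high is that saddle point? The calculation gives a barrier in electronic energy above the complex of the two partners at B3LYP-D3(BJ)/def2-SVP in the gas phase that comes to 14.9 kcal/mol. Beside it stands a barrier in electronic energy above the complex of the two partners at ωB97M-V/def2-TZVP//B3LYP-D3(BJ)/def2-SVP in the gas phase that comes to 18.5 kcal/mol.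

Now keep your eyes on N6 and C3, and on N5 and C4, the two pairs of atoms that become bonded. 50% into the stretch of the path in which the bonds change, the electronic energy at B3LYP-D3(BJ)/def2-SVP in the gas phase stands at 13.8 kcal/mol above the complex of the two partners; N6-C3 is 2.06 Å long (bond order 0.44), N5-C4 is 2.04 Å long (0.44). Do N6-C3 and N5-C4 change together, or one after the other? Along the path N5-C4 and N6-C3 change together. Stay with those two bonds, N6-C3 and N5-C4, as you go on. 97% into the stretch of the path in which the bonds change, the electronic energy at B3LYP-D3(BJ)/def2-SVP in the gas phase stands at 34.2 kcal/mol below the complex of the two partners; N6-C3 is 1.50 Å long (bond order 1.01), N5-C4 is 1.54 Å long (0.96). Mind you, the point at 97% of that stretch is not the path's end: its energy stands 14.5 kcal/mol above the minimum at the product end of the path. The step has a reaction energy of -48.7 kcal/mol in electronic energy between the minima at the two ends of the path at B3LYP-D3(BJ)/def2-SVP in the gas phase.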